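Two bonds have to be made in `COC(=O)[CH:3]=[N+:9]=[N-:5].c1coc(C[C:2]#[CH:4])n1>>COC(=O)[C@H:3]1[N:9]=[N:5][CH:4]=[C:2]1Cc1ncco1`: C3-C2 and N5-C4. No bond breaks as drawn. C3-N9 drops to a single bond, and the triple bond C2-C4 becomes a double bond. The atoms C3, N9, N5, C4 and C2 end up in a ring of five atoms. C3 bears the ester group, C2 bears the methylene link to the oxazole ring, and C4 keeps its hydrogen.

The step drawn here, read from left to right, is a 1,3-dipolar cycloaddition of a diazo compound to an alkyne.

How high is the barrier of this step? One saddle point stands behind every figure that comes below. Which kind of energy is quoted, and from which starting point is it counted? What does each choice do to the figure?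

Here the level is ωB97M-V/def2-TZVP//B3LYP-D3(BJ)/def2-SVP in the gas phase, energies are told in electronic energy and a barrier is measured from the separated molecules, save where something else is named. For the closure of the ring, the calculation finds a 19.6 kcal/mol barrier in electronic energy above the separated molecules at ωB97M-V/def2-TZVP//B3LYP-D3(BJ)/def2-SVP in the gas phase.

Bare electronic energy is the first rung. What does the vibrational zero point contribute? The barrier, counted from the separated molecules, rises by 1.2 kcal/mol when electronic energy with zero-point energy takes the place of electronic energy at B3LYP-D3(BJ)/def2-SVP in the gas phase. The step now carries a 20.8 kcal/mol barrier in electronic energy with zero-point energy above the separated molecules at ωB97M-V/def2-TZVP//B3LYP-D3(BJ)/def2-SVP in the gas phase.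

The enthalpy of activation is the difference in enthalpy between the transition state and the starting molecules at a given temperature and constant pressure. The barrier, counted from the separated molecules, moves by 0.7 kcal/mol when enthalpy takes the place of electronic energy at B3LYP-D3(BJ)/def2-SVP in the gas phase: the two values count as about the same. The corresponding barrier is a 20.3 kcal/mol barrier in enthalpy above the separated molecules at ωB97M-V/def2-TZVP//B3LYP-D3(BJ)/def2-SVP in the gas phase.

Free energy is the next kind. The barrier, counted from the separated molecules, rises by 14.3 kcal/mol when free energy (harmonic, 1 atm) takes the place of electronic energy at B3LYP-D3(BJ)/def2-SVP in the gas phase. The step then stands at a 33.9 kcal/mol barrier in free energy (harmonic, 1 atm) above the separated molecules at ωB97M-V/def2-TZVP//B3LYP-D3(BJ)/def2-SVP in the gas phase. Two choices remain within free energy: the treatment of low modes and the standard state. How does the treatment of low modes move the number? The calculation arrives at a 34.8 kcal/mol barrier in free energy (low modes after Grimme, 1 atm) above the separated molecules at ωB97M-V/def2-TZVP//B3LYP-D3(BJ)/def2-SVP in the gas phase. And the standard state? The two remaining values are a 32.0 kcal/mol barrier in free energy (harmonic, 1 M) above the separated molecules at ωB97M-V/def2-TZVP//B3LYP-D3(BJ)/def2-SVP in the gas phase and a 32.9 kcal/mol barrier in free energy (low modes after Grimme, 1 M) above the separated molecules at ωB97M-V/def2-TZVP//B3LYP-D3(BJ)/def2-SVP in the gas phase.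

So far every count has begun at the separated molecules. From where else can the count begin? The two partners form a complex at the reactant end of the path, and that minimum serves as a zero of its own. From there the step carries a 24.4 kcal/mol barrier in electronic energy above the complex of the two partners at ωB97M-V/def2-TZVP//B3LYP-D3(BJ)/def2-SVP in the gas phase. The free-energy counterpart is a 27.5 kcal/mol barrier in free energy (harmonic, 1 M) above the complex of the two partners at ωB97M-V/def2-TZVP//B3LYP-D3(BJ)/def2-SVP in the gas phase. Counted from the complex of the two partners the barrier in electronic energy at B3LYP-D3(BJ)/def2-SVP in the gas phase is 7.9 kcal/mol higher than counted from the separated molecules. One caution: in a basis of this size each partner borrows the other's basis functions once the two are close, which lowers the complex and the transition state by a few kcal/mol against the separated molecules (basis-set superposition).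

What remains is where the step leads. The path ends with a -40.7 kcal/mol reaction energy in electronic energy between the minima at the two ends of the path at B3LYP-D3(BJ)/def2-SVP in the gas phase. The calculation closes with a -44.9 kcal/mol reaction energy in electronic energy between the minima at the two ends of the path at ωB97M-V/def2-TZVP//B3LYP-D3(BJ)/def2-SVP in the gas phase.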